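Seeing the structures, the forecaster thought of a hydroxyl group handed from one carbon to another while a three-membered ring closes. What can be read off the drawing itself? The reactant is `C[C:3](C)(C/[CH:8]=[CH:7]\N)[OH:1]` and the product is `C[C:3]1(C)C[C@@H:8]1[C@H:7](N)[OH:1]`. In the reactant O1 is bonded to C3, which also bears two methyl groups, and C7 bears the amino group. Between reactant and product C3-O1 breaks, C7-O1 forms and C3-C8 forms. The reacting atoms C3, O1, C7 and C8 make a ring of four atoms at the saddle point.

How did the reasoning go on from there? The forecaster reasoned that the two methyl groups would steady positive charge growing on C3 as the oxygen departs. It thought that the amino group would push electron density onto C8, and that C7 would then be ready to receive the oxygen. The forecaster pictured a polarised transition state with O1 as a partly detached hydroxide bridging C3 and C7. This polarisation was expected to bring the barrier down, while the forming small ring and the awkward bridging were expected to keep it up. The oxygen should stand roughly between its old and its new partner, and the forecaster judged the transition state to be central. The forecaster argued that the tertiary centre would release oxygen more readily than C7 binds it, so the breaking bond should be somewhat shorter than the forming one; that inference is mistaken, since more advanced cleavage lengthens a breaking bond.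

Where do the atoms stand at the saddle point? The calculation gives lengths of 2.16 Å for C3-C8 and 2.22 Å for C7-O1 and 2.48 Å for C3-O1 at the transition state. On the two bonds to oxygen: C7-O1 at the transition state, 2.22 Å, is shorter than C3-O1, 2.48 Å. The guess that the breaking bond would be the shorter of the two did not hold.

Distances alone do not tell how much bonding remains, and a definition is needed here: by bond order is meant the Wiberg bond order in the IAO basis, by charge the IAO charge, at B3LYP-D3(BJ)/def2-SVP on the data set's geometries. With that fixed, the calculation gives a bond order of 0.28 for C3-O1 at the transition state, and a bond order of 0.24 for C7-O1. How far has each bond changed? C3-O1 has made 71% of its change in bond order, and C7-O1 has made 26% of its change in bond order. For the ring-closing bond, C3-C8 has made 36% of its change in bond order. Over all three, on average the three forming and breaking bonds stand at 44% of their change in bond order. Is the pictured polarisation visible in the charges? The calculation puts 0.23 e on C3 and -0.84 e on O1.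

What must be known to read an energy? A convention comes in here: energies are given in electronic energy at B3LYP-D3/TZVP in the gas phase, unless something else is named, and a barrier is counted from the reactant as the data set optimised it on its own. The RGD1 data set gives the energies, at B3LYP-D3/TZVP; ours, on the set's geometries, are the bond orders and charges, at B3LYP-D3(BJ)/def2-SVP; the set assigned the saddle point to this reaction with a trained classifier, and it reports no path followed from it at a DFT level. The calculation then gives a barrier of 82.7 kcal/mol in electronic energy at B3LYP-D3/TZVP in the gas phase (above the reactant as the data set optimised it on its own). Between the two sides it gives a 12.9 kcal/mol reaction energy in electronic energy at B3LYP-D3/TZVP in the gas phase (between the molecules of the two sides, each as the data set optimised it on its own). For the way back it gives a 69.7 kcal/mol reverse barrier in electronic energy at B3LYP-D3/TZVP in the gas phase (above the product as the data set optimised it on its own).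

Now the verdicts, item by item. On the character of the saddle point: the blind forecast that the transition state would be central holds: this is a central transition state. On the forming bond to oxygen: the blind forecast of 2.15 Å for C7-O1 at the transition state was 0.07 Å too short, which counts as a hit. On the breaking bond to oxygen: the forecast of 2.05 Å for C3-O1 was 0.43 Å too short. On the height of the climb: the blind forecast of 48.0 kcal/mol for the barrier in electronic energy at B3LYP-D3/TZVP in the gas phase (above the reactant as the data set optimised it on its own) was 34.7 kcal/mol too low.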